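The forecaster could see the structures, the bonds that change, the level and the medium. It could see no number of the calculation. So I begin where it began, with the drawn reaction: `C[O:2][C@@:4](C)(O)/[N:8]=[CH:6]\O>>C[O:2][C@@H:6](O)/[N:8]=[C:4](\C)O`.

I read the atoms off one by one. O2 carries a methyl group and sits on C4. C4 also carries a methyl group, a hydroxyl group and N8. N8 is double-bonded to C6, and C6 carries a hydrogen and a hydroxyl group. In the product O2 sits on C6, so C6-O2 forms and C4-O2 breaks. C6-N8 drops to a single bond and C4-N8 rises to a double bond. At the transition state O2, C4, N8 and C6 form a ring of four atoms. That settles what moves.

Now the forecaster's reasoning. The forecaster reasoned that a shift across a carbon-nitrogen double bond would be an uncomfortable concerted process. It expected O2 to be partly bonded to both carbons at the saddle point. The forecaster pictured that saddle point as ion-pair-like, with no solvent to help it. It concluded that the barrier should lie above typical polar rearrangements and below outright homolysis. The forecaster thought that a hydroxyl group at either end should support positive charge, so neither carbon should be strongly favoured. It judged that the methyl group would give C4 slightly better charge support. The forecaster expected both partial bonds to be stretched to roughly the same extent, with the one to C4 slightly the shorter. It concluded that the transition state would be central.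

Time to leave the forecast. Does the path pause anywhere on its way? The path has a single stage. The saddle point has a single imaginary frequency of 472i cm-1. Of the stretching of the two forming and breaking bonds in the imaginary mode, C6-O2 makes up 60%.

How high is the climb? The level is ωB97M-V/def2-TZVP//B3LYP-D3(BJ)/def2-SVP in the gas phase and the energies are given in electronic energy, unless something else is named; a barrier is counted from the minimum at the reactant end of the path. The calculation gives a barrier in electronic energy above the minimum at the reactant end of the path at ωB97M-V/def2-TZVP//B3LYP-D3(BJ)/def2-SVP in the gas phase that comes to 50.8 kcal/mol. The blind forecast of 40.0 kcal/mol for the barrier in electronic energy above the minimum at the reactant end of the path at ωB97M-V/def2-TZVP//B3LYP-D3(BJ)/def2-SVP in the gas phase lies 10.8 kcal/mol under the calculated value. Between the ends of the path I take a reaction energy of -5.2 kcal/mol in electronic energy between the minima at the two ends of the path at ωB97M-V/def2-TZVP//B3LYP-D3(BJ)/def2-SVP in the gas phase.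

Next, the geometry, and I take the breaking bond to begin with. The path opens with C4-O2 at 1.41 Å at the reactant end of the path. The optimised saddle point has C4-O2 at 1.99 Å at the transition state. The forecast of 1.97 Å for C4-O2 is 0.02 Å shorter than the calculated value and counts as a hit.

Now the bond that forms. The path closes with C6-O2 at 1.42 Å at the product end of the path. The saddle point has C6-O2 at 2.03 Å at the transition state. The forecast of 2.03 Å for C6-O2 is exactly the calculated value and counts as a hit. I set the two side by side: C4-O2 at the transition state, 1.99 Å, is shorter than C6-O2, 2.03 Å.

Last question: how far have the bonds come at the saddle point? By bond order is meant the Wiberg bond order in the IAO basis, by charge the IAO charge, at B3LYP-D3(BJ)/def2-SVP. For the two bonds to O2 I find a C6-O2 bond order of 0.35 at the transition state and a C4-O2 bond order of 0.37. The two bonds to N8 show a C6-N8 bond order of 1.40 and a C4-N8 bond order of 1.23. C6-O2 has covered 37% of the way to its product bond order. C4-O2 has covered 62% of the way to its product bond order. On average the two forming and breaking bonds stand at 49% of their change in bond order. The blind forecast that the transition state would be central holds: this is a central transition state.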